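Which bonds have to be made and broken in `C[N:4]=[N+:7]=[N-:1].COC(=O)[C:2](OC(C)=O)=[CH2:5]>>COC(=O)[C@:2]1(OC(C)=O)[N:4](C)[N:7]=[N:1][CH2:5]1`?

As drawn, from left to right, this step is a 1,3-dipolar cycloaddition of an azide to an alkene.

Two bonds form: N4-C2 and N1-C5. N4-N7 drops to a single bond, and C2-C5 drops to a single bond. N7-N1 is drawn as a double bond on both sides of the arrow. The drawing shows no bond that breaks outright, and every atom of both molecules ends up in the one product.

Now take the molecules in turn, starting with the azide on the left. It is methyl azide, a chain of three nitrogens: N4, N7 and N1. N4 carries the methyl group and is joined to N7 by a double bond. N7 stands in the middle of the chain, bears the formal positive charge and is joined to N1 by another double bond. N1 stands at the end of the chain, bears the formal negative charge and carries no further atom.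

The partner is the alkene, with its double bond between C2 and C5. C5 is a methylene end with two hydrogens. C2 carries two groups and no hydrogen: a methyl ester group, joined through its carbonyl carbon, and an acetoxy group, joined through its oxygen.

What is new in the product is a ring of five atoms: C2, N4, N7, N1 and C5. The formal charges on N7 and N1 are gone. N4 now bears three atoms: the methyl carbon, N7 and C2. C2 now bears four different groups, and the drawing gives it a definite configuration. C5 is now a ring methylene between C2 and N1.

Both barriers count from the separated molecules, at B3LYP-D3(BJ)/def2-SVP in the gas phase, with geometries and harmonic frequencies of that level; in this class two molecules meet at the saddle point. Added here is the change in zero-point energy, the energy that a molecule's vibrations keep even at absolute zero. 10.8 kcal/mol in electronic energy, 11.7 kcal/mol with zero-point energy: a correction of +0.9 kcal/mol. Over 470 counted reactions of the class: a median of +1.1 kcal/mol, +0.9 kcal/mol to +1.4 kcal/mol for four in five. A margin of 0.3 kcal/mol around the electronic barrier plus 1.1 kcal/mol took in at least four in five of these reactions: keep it for a further reaction. For this reaction the sum is 11.9 kcal/mol, the computed barrier 11.7 kcal/mol: a gap of 0.2 kcal/mol, inside the margin.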